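`C=C[C:2](C)([N:4]=[C:1]=N)[CH3:6]`

Look at the drawing with me and start with what sits on the reacting atoms. C2 is a saturated carbon that carries a vinyl group and two methyl groups, one of them C6, and its fourth bond goes to N4. N4 is double-bonded to C1, and C1 has a second double bond to a terminal nitrogen bearing a hydrogen. Here is the reaction: `C=C[C:2](C)([N:4]=[C:1]=N)[CH3:6]>>[H]/N=[C:1](\[N:4]=[C:2](\C)C=C)[CH3:6]`. What has to happen? C6 leaves C2 and lands on C1, so C6-C1 forms and C6-C2 breaks, while C2-N4 rises to a double bond and C1-N4 drops to a single bond. At the transition state C6, C2, N4 and C1 form a ring of four atoms.

What would you expect from that? The forecaster reasoned that a methyl group had no lone pair or pi system to bridge with. A migrating methyl would have to be held by a partly broken bond and a partly formed bond at once. That double hold should cost energy, and the forced angles at C1 and C2 should cost more. It expected a barrier above those of hydrogen or allyl shifts. The forecaster expected C6-C2 to loosen first because C2 could start to flatten while N4 began to accept electron density. It reasoned that the new bond to C1 could form only once the methyl had travelled toward it. The forecaster expected a central transition state, and it expected one continuous passage with no intermediate plateau.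

Now for the path, and here is how we count along it: unless something else is named, an energy here is an electronic energy at B3LYP-D3(BJ)/def2-SVP in the gas phase, and a barrier is counted from the minimum at the reactant end of the path. Bond orders are Wiberg bond orders in the IAO basis. Take C6 with its two bonds, C6-C1 and C6-C2: 3% into the stretch of the path in which the bonds change, the electronic energy at B3LYP-D3(BJ)/def2-SVP in the gas phase stands at 35.2 kcal/mol above the minimum at the reactant end of the path; C6-C1 is 2.46 Å long (bond order 0.01), C6-C2 is 1.90 Å long (0.88).

How many stages does the path have? The blind forecast that the path would run in one stage holds: the path has a single stage.

Where does the transition state lie? The transition state comes at 63% of the stretch of the path in which the bonds change. The blind forecast that the transition state would be central holds: the two forming and breaking bonds have made 57% of their change in bond order at the transition state, on average: by that measure (under 40% early, over 60% late) it is central; where it lies on the way, in per cent of the stretch, is another measure.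

Do the two bonds to C6 change together or one after the other? C6-C2 reaches half of its change at 51% of the stretch of the path in which the bonds change, and C6-C1 reaches half of its change at 67% of that stretch. The blind forecast that C6-C2 would change before C6-C1 along the path has the numbers leaning its way: they put C6-C2 ahead, though not by enough on every measure for a firm call.

How high is the pass? The calculation gives a 90.4 kcal/mol barrier in electronic energy above the minimum at the reactant end of the path at ωB97M-V/def2-TZVP//B3LYP-D3(BJ)/def2-SVP in the gas phase. The path's own figure is an 86.8 kcal/mol barrier in electronic energy above the minimum at the reactant end of the path at B3LYP-D3(BJ)/def2-SVP in the gas phase. The blind forecast of 46.0 kcal/mol for the barrier in electronic energy above the minimum at the reactant end of the path at B3LYP-D3(BJ)/def2-SVP in the gas phase came out 40.8 kcal/mol too low.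

Return now to C6 and its bonds C6-C1 and C6-C2: 99% into the stretch of the path in which the bonds change, the electronic energy at B3LYP-D3(BJ)/def2-SVP in the gas phase stands at 57.0 kcal/mol above the minimum at the reactant end of the path; C6-C1 is 1.79 Å long (bond order 0.89), C6-C2 is 2.46 Å long (0.01). The point at 99% of that stretch is not the path's end: its energy stands 62.1 kcal/mol above the minimum at the product end of the path. The step has a reaction energy in electronic energy between the minima at the two ends of the path at B3LYP-D3(BJ)/def2-SVP in the gas phase that comes to -5.1 kcal/mol.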